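As drawn, `O=[c:2]1[o:7][c:1](-c2ccc(-c3ccccc3)s2)[n:9][s:4]1>>O=[C:2]=[O:7].c1ccc(-c2ccc([C:1]#[N+:9][S-:4])s2)cc1` has two groups on its reacting atoms: C1 bears a thiophene ring and C2 bears an exocyclic carbonyl oxygen. As drawn, from left to right, this step is a loss of carbon dioxide from a 1,3,4-oxathiazol-2-one to a nitrile sulfide. The thiophene ring is joined to C1 through a carbon next to its sulfur, and the other carbon next to that sulfur bears a phenyl group. The thiophene sulfur and the phenyl ring stand on no bond that changes.

The heterocycle of the reactant is a five-membered ring of C2, O7, C1, N9 and S4, in that sequence, and it holds three heteroatoms and two carbons. O7 lies between the two ring carbons, N9 is bonded to C1 and to S4, and S4 is bonded to N9 and to C2. C2 therefore carries three heteroatoms: the carbonyl oxygen, O7 and S4. C1 carries O7, N9 and the thiophene carbon. N9 and S4 each have their two ring neighbours and no substituent, and the reactant is drawn without formal charges.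

Two bonds break, C1-O7 and S4-C2. These two bonds share no atom, so breaking them divides the ring into two fragments, one reactant giving two products. One fragment holds C2, O7 and the carbonyl oxygen. There C2-O7 rises to a double bond, and C2 bears two double-bonded oxygens in carbon dioxide. The other fragment holds C1, N9 and S4 with the thiophene ring still on C1. There C1-N9 rises to a triple bond, N9 has a formal positive charge, and S4, a terminal atom bonded to N9 alone, has a formal negative charge.

B3LYP-D3(BJ)/def2-SVP for energies, geometries and harmonic frequencies alike, an ideal gas at 298.15 K and 1 atm; in this class one molecule passes through the saddle point, and barriers count from the reactant at its lowest located minimum. From electronic to Gibbs free energy a barrier adds three changes: zero-point energy, thermal enthalpy, and entropy times minus the temperature. This reaction's barrier: 33.7 kcal/mol in electronic energy, 29.5 kcal/mol in free energy; the correction is -4.2 kcal/mol. One molecule keeps its translation and nearly all its rotation: the entropy term alone comes to -2.7 kcal/mol. Over 197 counted reactions of the class: a median of -3.4 kcal/mol, -4.0 kcal/mol to -2.9 kcal/mol for four in five; here it lies under that range. A margin of 0.6 kcal/mol around the electronic barrier less 3.4 kcal/mol took in at least four in five of these reactions: keep it for a further reaction. 33.7 kcal/mol less 3.4 kcal/mol leaves 30.3 kcal/mol; computed: 29.5 kcal/mol; the gap, 0.8 kcal/mol, lies outside the margin. On the same geometries the more reliable ωB97M-V/def2-TZVP gives this step an electronic barrier of 41.9 kcal/mol.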